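The question is this: for the step `c1([C:9](c2ccc(cc2)OC)=[CH2:7])nc(nc2ccccc12)C.C[C:1](C)C>>c1([C:9]([CH2:7][C:1](C)(C)C)c2ccc(OC)cc2)c2c(cccc2)nc(C)n1`, which bonds change, what do they look like at the saddle point, and how large is the barrier?

C9 carries two rings, a phenyl ring with a methoxy group in the para position and a fused bicyclic ring with two nitrogen atoms and a methyl group, and it is doubly bonded to C7. C7 is a methylene carbon with two hydrogens and no other group. C1 is the radical centre of the tert-butyl radical and carries three methyl groups. What happens here is an addition of a carbon radical at the methylene end of a vinyl arene. One bond forms, C7-C1, and C7-C9 drops to a single bond. As drawn, no bond breaks. The unpaired electron sits on C1 in the reactants and on C9, the carbon bearing both rings, in the product.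

Two questions about geometry are open. How long is the new bond at the transition state, set beside its length in the product? And how far has C7-C9 stretched there from its length in the reactant?

The computation returns C7-C1 measuring 2.37 Å in the transition structure, and the optimised product has a C7-C1 separation of 1.56 Å in the path's last minimum. For the other bond, the three structures show C7-C9 of length 1.33 Å at the reactant end of the path, C7-C9 measuring 1.36 Å in the transition structure and C7-C9 measuring 1.50 Å at the product end.

What remains is the energy. Behind the energies and coordinates stands the neural network potential OrbMol v2. For the energies, gas-phase electronic energy is meant, counted from the complex of both partners. How high does the barrier lie? This addition has a barrier that comes to 2.0 kcal/mol. Where does the step finish on the energy scale? The addition comes with a -30.9 kcal/mol reaction energy between the path's two minima. The barrier is counted from one conformer and arrangement of the partners, and a lower one is not ruled out. The potential aims to copy ωB97M-V/def2-TZVPD.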